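Start with what is drawn, and trust nothing else yet. The reaction `C[N-:8][N+:1]#[C:2]c1cccc(C#N)c1.[CH2:3]=[O:9]>>C[N:8]1[N:1]=[C:2](c2cccc(C#N)c2)[O:9][CH2:3]1` joins two partners. One is a chain of three heavy atoms, N8, N1 and C2, with a methyl group on N8 and a 3-cyanophenyl group on C2. The other is `[CH2:3]=[O:9]`, with C3 double-bonded to O9. The second member, `C[N-:8][N+:1]#[C:2]C#N.[CH2:3]=[O:9]>>C[N:8]1[N:1]=[C:2](C#N)[O:9][CH2:3]1`, has a cyano group on C2 in place of the 3-cyanophenyl group, and the rest of the drawing stays as it was. Two bonds form, C2-O9 and N8-C3, and the atoms N8, N1, C2, O9 and C3 close into a ring of five.

Where, then, does the change sit? The varied group stands directly on C2, an atom that gains a bond. N8, the other atom that gains one, lies two bonds away from C2, across N1. Three things have to be known. Does the swap on C2 alter the barrier, and in which sense? Does it alter the new bond at C2? Does it reach the new bond at N8?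

No energy means anything until its terms are fixed: unless the sentence names something else, read every energy as electronic energy at ωB97M-V/def2-TZVP on geometries from B3LYP-D3(BJ)/def2-SVP in the gas phase and every barrier as measured from the complex of the two partners. In the calculation, from the cyano member to the 3-cyanophenyl member the barrier in electronic energy above the complex of the two partners at ωB97M-V/def2-TZVP//B3LYP-D3(BJ)/def2-SVP in the gas phase goes down by 3.5 kcal/mol, from 8.9 kcal/mol to 5.4 kcal/mol.

A barrier is one number for a whole structure. Where the two members part has to be looked for bond by bond, and any talk of how far a bond has come needs a definition: bond orders are Wiberg bond orders in the IAO basis, at B3LYP-D3(BJ)/def2-SVP. How far along the path do the two saddle points stand? The transition state is early in both members.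

The bond to ask about then is C2-O9, which forms on the very atom that carries the changed group. How long is it in each optimised structure? Here C2-O9 at the transition state of the cyano member, 2.13 Å, is shorter than that bond at the transition state of the 3-cyanophenyl member, 2.22 Å.

What about the other new bond, N8-C3, and the progress of both bonds? The cyano member shows 2.13 Å for C2-O9 and 2.13 Å for N8-C3 at the transition state of the cyano member. The 3-cyanophenyl member shows 2.22 Å for C2-O9 and 2.11 Å for N8-C3 at the transition state of the 3-cyanophenyl member. Set side by side, the two members are about the same in the N8-C3 distance, the share of its change in bond order that C2-O9 has made and the share of its change in bond order that N8-C3 has made, all at the transition state.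

Where does each path end? Both end in the closed ring, and in the calculation the reaction energy in electronic energy between the minima at the two ends of the path at ωB97M-V/def2-TZVP//B3LYP-D3(BJ)/def2-SVP in the gas phase for the cyano member, -56.7 kcal/mol, is higher than that for the 3-cyanophenyl member, -59.6 kcal/mol.

Does the C2-O9 distance at the transition state go along with the barrier here?

In this pair the lower barrier in electronic energy above the complex of the two partners at ωB97M-V/def2-TZVP//B3LYP-D3(BJ)/def2-SVP in the gas phase goes with the longer C2-O9 distance at the transition state.

One more reading remains, on the method used for the geometries. That method gives a barrier of 7.5 kcal/mol in electronic energy above the complex of the two partners at B3LYP-D3(BJ)/def2-SVP in the gas phase for the cyano member. Beside it stands a barrier of 5.6 kcal/mol in electronic energy above the complex of the two partners at B3LYP-D3(BJ)/def2-SVP in the gas phase for the 3-cyanophenyl member.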